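`C1CC([C:7]([CH:10]=[C:2]=[O:9])=[O:5])C1.C[CH:8]=[O:4]>>C[C@H:8]1[O:5][C:7](C2CCC2)=[CH:10][C:2](=[O:9])[O:4]1`

`C1CC([C:7]([CH:10]=[C:2]=[O:9])=[O:5])C1.[CH2:8]=[O:4]>>C1CC([C:7]2=[CH:10][C:2](=[O:9])[O:4][CH2:8][O:5]2)C1`

Read from left to right, both reactions drawn here are of one class: each is a [4+2] cycloaddition of an alpha-oxoketene with a carbonyl compound to a 1,3-dioxin-4-one.

The single change between the two structures lies on C8: the methyl member carries a methyl group there, and the hydrogen member carries a hydrogen. C8 is the carbonyl carbon of the aldehyde partner, acetaldehyde in the methyl member and formaldehyde in the hydrogen member, and O4 is its oxygen. The varied group sits directly on an atom that gains a bond. Both members share the other partner, an alpha-oxoketene: the ketene carbon C2 is doubly bonded to O9 and to C10, and C10 is joined to the ketone carbon C7, which bears O5 and a cyclobutyl ring. Two bonds form in both reactions: O5-C8 joins the ketone oxygen to the aldehyde carbon, and C2-O4 joins the ketene carbon to the aldehyde oxygen. No bond breaks outright as drawn. C7-C10 rises to a double bond, while O5-C7, C10-C2 and C8-O4 each drop to a single bond. Each product holds a six-membered ring. Its atoms run O5, C7, C10, C2, O4, C8, with O9 on C2 and the cyclobutyl ring on C7. C8 stands between the two ring oxygens, with the methyl group and one hydrogen in the methyl member's product and two hydrogens in the hydrogen member's.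

A barrier means, for both members, the height above the separated molecules; the barriers are told in electronic energy, in the gas phase; a gap is called only where it is larger than 1.0 kcal/mol; one set of geometries, from B3LYP-D3(BJ)/def2-SVP, serves both levels.

The barriers at M06-2X/def2-TZVP are 5.7 kcal/mol for the methyl member and 3.7 kcal/mol for the hydrogen member; the hydrogen member's is the lower by 2.0 kcal/mol.

The methyl member comes to a barrier of 4.2 kcal/mol at ωB97M-V/def2-TZVP, the hydrogen member to one of 2.3 kcal/mol: the hydrogen member has the lower one, by 1.9 kcal/mol.

The methyl member's barrier moves by -1.5 kcal/mol from M06-2X/def2-TZVP to ωB97M-V/def2-TZVP, the hydrogen member's by -1.4 kcal/mol; with its sign, as the hydrogen member's barrier less the methyl member's, the gap reads -2.0 kcal/mol and then -1.9 kcal/mol: a move of 0.1 kcal/mol.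

Across 628 counted pairs of 377 reactions in this class, a barrier's move has a median size of 1.3 kcal/mol, a gap's move one of 0.3 kcal/mol, and eight of ten gaps move by no more than 0.6 kcal/mol; the order that is called at M06-2X/def2-TZVP, in 302 pairs, stands at ωB97M-V/def2-TZVP in 245, is turned round in none and is too close to call in 57; this pair is among those counted.

For a further pair of this class, the gap at ωB97M-V/def2-TZVP is usually found within 0.6 kcal/mol of the gap at M06-2X/def2-TZVP; a single barrier is another matter: its median move, 1.3 kcal/mol, is at least twice the gap's, 0.3 kcal/mol; the 0.6 kcal/mol comes from the spread of the gaps' moves and holds nothing of the error of either level.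

For this pair the gap's move is 0.1 kcal/mol: within the 0.6 kcal/mol of eight in ten; and the order stands: the lower barrier is the hydrogen member's at M06-2X/def2-TZVP and at ωB97M-V/def2-TZVP.

How often such an estimate holds was counted on some computed cases of the class; for further cases it may hold less often.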